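Bonds to make and break in `c1coc([C:7](/[CH:2]=[CH:9]/CCC[CH:4]=[CH2:6])=[CH2:5])n1>>c1coc([C:7]2=[CH:2][C@@H:9]3CCC[C@H:4]3[CH2:6][CH2:5]2)n1`, by atom label: that is the thing to get straight. As drawn, from left to right, this step is an intramolecular Diels-Alder reaction.

C9-C4 forms and C5-C6 forms: two new bonds, each between two carbons. Nothing breaks outright. The remaining changes are bookkeeping among the double bonds. C9-C2 drops to a single bond, C7-C5 drops to a single bond, C4-C6 drops to a single bond, and C2-C7 rises to a double bond. The oxazole ring keeps all of its bonds as drawn.

Now the reactant, atom by atom. It is one molecule, an open carbon chain with an oxazole ring on it. C5 is a terminal methylene with a double bond to C7. C7 has no hydrogen and carries three things: C5, C2 and the oxazole ring, attached through the ring carbon that lies between the oxygen and the nitrogen. C2 bears one hydrogen, sits between C7 and C9, and has a double bond to C9. C9 bears one hydrogen and a chain of three methylene groups. That chain ends at C4, which bears one hydrogen and has a double bond to C6, a second terminal methylene.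

So the four-carbon stretch of C5, C7, C2 and C9 has the oxazole on the inner atom C7 and the chain on the end atom C9. C5, the other end, carries only hydrogens. In the two-carbon unit, C4 carries the chain and C6 carries only hydrogens. The chain therefore links C9 and C4, the two atoms of one of the new bonds.

The product has two carbocycles. C7, C2, C9, C4, C6 and C5 make a six-membered ring, whose one double bond is C2-C7. The oxazole stays on C7, and C2 keeps its hydrogen. C9, C4 and the three methylene groups make a five-membered ring, fused to the six-membered ring along C9-C4. As drawn, C9 and C4 are stereocentres, each with one hydrogen, and C5 and C6 are neighbouring methylene groups of the six-membered ring.

A bond's progress is the share made of its change in Wiberg bond order from end to end of the path; the energies, electronic, in the gas phase, at B3LYP-D3(BJ)/def2-SVP, count from the minimum at the reactant end of the path. The step has a barrier of 18.4 kcal/mol and a reaction energy of -36.7 kcal/mol. The saddle point has C9-C4 at 2.29 Å (bond order 0.30) and C5-C6 at 2.20 Å (bond order 0.40). On the mean the two forming bonds have come 35% of their way at the saddle point; the 166 steps of its class computed alike show a median of 35%, eight of ten between 33% and 38%: this step lies inside that span. Up to a reaction energy of -36.3 kcal/mol, their median, these steps make up the more downhill half, with saddle points at a median of 34%; the other half at 37%: in this class the bonds have come less far at the saddle points of the more downhill steps; this step is of the more downhill half. Three classes computed alike, in the order of their median reaction energies, each with that median and with the median of how far the bonds have come at its saddle points: this step's own class, 166 steps: -36.3 kcal/mol, 35%; 195 steps of the kind a rearrangement of an isocyanide to a nitrile: -19.3 kcal/mol, 61%; 90 steps of the kind a retro-Diels-Alder loss of an alkyne from a 7-oxanorbornadiene to a furan: +11.2 kcal/mol, 60%. Within 3 points of the median of this step's class: there lie eight of ten or more of its steps, and so much a next step of the class has to allow for; less far the more downhill that next step is.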